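The bonds to be made in `CC[N+:3](=[CH2:7])[O-:4].C[N:6]=[CH2:1]>>CC[N:3]1[CH2:7][CH2:1][N:6](C)[O:4]1` are C7-C1 and O4-N6. No drawn bond breaks outright: C7-N3 drops to a single bond, and C1-N6 drops to a single bond as well. The ethyl group stays on N3, the methyl group stays on N6, and the product ring holds five atoms: N3, C7, C1, N6 and O4. The step drawn here, read from left to right, is a 1,3-dipolar cycloaddition of a nitrone to an imine. This way round is computed here as a rival to the other one; whether partners of these two kinds take it in an experiment is not said here. The saddle point of this step is the endo one. How high is that saddle point? Which kind of energy does a quoted barrier belong to, and from which zero is it counted? How far apart do the answers lie?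

As a convention for what comes next, energies are given in electronic energy at ωB97M-V/def2-TZVP//B3LYP-D3(BJ)/def2-SVP in the gas phase, unless something else is named, and a barrier is counted from the separated molecules. For the bare electronic energy, the calculation finds a 25.1 kcal/mol barrier in electronic energy above the separated molecules at ωB97M-V/def2-TZVP//B3LYP-D3(BJ)/def2-SVP in the gas phase. Zero-point energy is the vibrational energy that a molecule keeps even in its lowest vibrational state. With this term included, the step carries a 26.8 kcal/mol barrier in electronic energy with zero-point energy above the separated molecules at ωB97M-V/def2-TZVP//B3LYP-D3(BJ)/def2-SVP in the gas phase. Enthalpy is the next kind of energy, and here the step has a 26.0 kcal/mol barrier in enthalpy above the separated molecules at ωB97M-V/def2-TZVP//B3LYP-D3(BJ)/def2-SVP in the gas phase. Free energy comes next, and the count then reaches a 38.7 kcal/mol barrier in free energy (harmonic, 1 atm) above the separated molecules at ωB97M-V/def2-TZVP//B3LYP-D3(BJ)/def2-SVP in the gas phase. The low modes can be treated after Grimme, which gives a 39.2 kcal/mol barrier in free energy (low modes after Grimme, 1 atm) above the separated molecules at ωB97M-V/def2-TZVP//B3LYP-D3(BJ)/def2-SVP in the gas phase. A change of standard state is the last entry in this series: the harmonic treatment then gives a 36.9 kcal/mol barrier in free energy (harmonic, 1 M) above the separated molecules at ωB97M-V/def2-TZVP//B3LYP-D3(BJ)/def2-SVP in the gas phase, and the Grimme treatment gives a 37.3 kcal/mol barrier in free energy (low modes after Grimme, 1 M) above the separated molecules at ωB97M-V/def2-TZVP//B3LYP-D3(BJ)/def2-SVP in the gas phase.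

The zero is the other choice. The two partners also form a complex, a minimum at the reactant end of the path, and this minimum is a starting point of its own. In electronic energy, that zero gives a 29.6 kcal/mol barrier in electronic energy above the complex of the two partners at ωB97M-V/def2-TZVP//B3LYP-D3(BJ)/def2-SVP in the gas phase. In free energy, the same zero gives a 32.3 kcal/mol barrier in free energy (harmonic, 1 atm) above the complex of the two partners at ωB97M-V/def2-TZVP//B3LYP-D3(BJ)/def2-SVP in the gas phase. How far apart do the two zeros lie? Counted from the complex of the two partners the barrier in electronic energy at B3LYP-D3(BJ)/def2-SVP in the gas phase is 6.7 kcal/mol higher than counted from the separated molecules. One caution: in a basis of this size each partner borrows the other's basis functions once the two are close, which lowers the complex and the transition state by a few kcal/mol against the separated molecules (basis-set superposition).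

Where does the step lead? The step has a reaction energy in electronic energy between the minima at the two ends of the path at B3LYP-D3(BJ)/def2-SVP in the gas phase that comes to 8.8 kcal/mol. The path has a reaction energy in electronic energy between the minima at the two ends of the path at ωB97M-V/def2-TZVP//B3LYP-D3(BJ)/def2-SVP in the gas phase that comes to 3.7 kcal/mol.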